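`CC(=O)O/[CH:4]=[CH:1]/[CH:9]=[CH2:6].O=C[C:8](Br)=[CH2:3]`

How do I read this step from its structures, and what becomes of its barrier?

Start with the bonds: C6-C3 and C4-C8 have to be made, and no bond has to be broken outright, as `CC(=O)O/[CH:4]=[CH:1]/[CH:9]=[CH2:6].O=C[C:8](Br)=[CH2:3]>>CC(=O)O[C@@H:4]1[CH:1]=[CH:9][CH2:6][CH2:3][C@:8]1(Br)C=O` draws it. The step drawn here, read from left to right, is a Diels-Alder reaction.

One molecule is an open chain of four carbons, C4, C1, C9 and C6, with C9-C1 linking the double bonds C1-C4 and C6-C9. C4 carries one hydrogen and an acetate group, attached through its oxygen, and C6 is a methylene end. The other molecule is a three-carbon aldehyde: C3 is a methylene end, double-bonded to C8, and C8 carries a bromine atom and the formyl group.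

C1-C4 drops to a single bond, C6-C9 drops to a single bond, C3-C8 drops to a single bond, and C9-C1 rises to a double bond. The product has a new ring of six carbons, in which C6 and C3 are methylene groups. C4 now bears the acetate oxygen and a hydrogen, and C8 is a quaternary centre bearing bromine and the formyl group; both are stereocentres as drawn.

In this class two molecules meet at the saddle point; level, geometries and harmonic frequencies: B3LYP-D3(BJ)/def2-SVP, gas phase; both barriers count from the separated molecules. Zero-point energy is what a molecule's vibrations keep at absolute zero; a barrier takes in its change from starting point to saddle point. This step's barrier goes from 5.9 kcal/mol in electronic energy to 7.7 kcal/mol with zero-point energy: by +1.8 kcal/mol. +1.7 kcal/mol is the median correction over 3,922 of the class's steps, and +1.3 kcal/mol to +2.1 kcal/mol holds four in five of them; the step told here lies inside that range. Adding 1.7 kcal/mol to the electronic barrier of each of these steps gave the one with zero-point energy to within 0.4 kcal/mol in at least four cases in five: the margin to keep. On this step the rule predicts 7.6 kcal/mol, the calculation finds 7.7 kcal/mol, 0.1 kcal/mol away, inside the margin. On the same geometries the more reliable ωB97M-V/def2-TZVP gives this step an electronic barrier of 14.0 kcal/mol.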